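`C/[C:4](C1OCCO1)=[S+:7]\[O-:3].FC(F)(F)[C:6]#[CH:5]>>C[C@@:4]1(C2OCCO2)[S:7][O:3][CH:5]=[C:6]1C(F)(F)F`

`C/[C:4](c1cccc(F)c1)=[S+:7]\[O-:3].FC(F)(F)[C:6]#[CH:5]>>C[C@:4]1(c2cccc(F)c2)[S:7][O:3][CH:5]=[C:6]1C(F)(F)F`

The two reactions shown share their class: either one, taken from left to right as drawn, is a 1,3-dipolar cycloaddition of a sulfine (a thiocarbonyl oxide) to an alkyne.

The single change between the two structures is the group on C4: the 1,3-dioxolan-2-yl member carries a saturated five-membered ring with two oxygen atoms, bound through the carbon between those oxygens, and the 3-fluorophenyl member carries a benzene ring, bound through one ring carbon, with fluorine at the meta position. On the left-hand side of each reaction stand two molecules. One is the sulfine, in which C4 bears a methyl group and the changed group and is double-bonded to S7, and S7 bears O3, with a formal positive charge on S7 and a formal negative charge on O3. The other is an alkyne with the triple bond C6-C5: C5 bears a hydrogen and C6 bears the trifluoromethyl group. On the right-hand side stands one neutral molecule with a five-membered ring of C4, S7, O3, C5 and C6. In both reactions, the right-hand side has two bonds that the left-hand side lacks: C4-C6 forms and O3-C5 forms. C4-S7 drops to a single bond, C6-C5 drops to a double bond, and the formal charges on S7 and O3 are gone. The changed group stands on C4, an atom whose bonds change, on both sides; on the right-hand side C4 is a ring atom and a stereocentre carrying the methyl group, the changed group, S7 and C6.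

The structures of reactants and products were optimised once, in the gas phase, and both media use them; the level B3LYP-D3(BJ)/def2-SVP and electronic energy are common to the four reaction energies; either member's reaction energy is a difference between the separate, relaxed molecules of the two sides: right-hand side less left-hand side; a difference of 1.0 kcal/mol or less is too close to call; above that, the lower reaction energy is the more negative or less positive one.

For the reaction energy in the gas phase the calculation returns -73.1 kcal/mol for the 1,3-dioxolan-2-yl member and -65.0 kcal/mol for the 3-fluorophenyl member; the two differ by 8.1 kcal/mol, with the 1,3-dioxolan-2-yl member the lower.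

The 1,3-dioxolan-2-yl member's reaction energy in a conductor-like polarizable continuum model of acetonitrile amounts to -68.4 kcal/mol, the 3-fluorophenyl member's to -61.2 kcal/mol; the 1,3-dioxolan-2-yl member's reaction energy is the lower of the two, by 7.2 kcal/mol.

Run the 3-fluorophenyl member's reaction forwards and the 1,3-dioxolan-2-yl member's backwards, on paper: the energy of that exchange is the 3-fluorophenyl member's reaction energy less the 1,3-dioxolan-2-yl member's.

The step from the gas phase to the conductor-like model of acetonitrile changes the reaction energy of the 1,3-dioxolan-2-yl member by +4.7 kcal/mol and that of the 3-fluorophenyl member by +3.8 kcal/mol; with its sign, the difference is +8.1 kcal/mol before and +7.2 kcal/mol after the change, 0.9 kcal/mol apart.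

In this class, where 566 pairs of 461 reactions are counted, this change of medium shifts a reaction energy by 4.7 kcal/mol and the difference within a pair by 0.5 kcal/mol, median sizes; in eight pairs out of ten the difference changes by at most 1.0 kcal/mol; 435 pairs can be ranked in the gas phase, and in the conductor-like model of acetonitrile the ranking is unchanged in 411, reversed in 1 and lost, as too close, in 23; this pair is part of that count.

On a further pair from this class, take the difference as it stands in the gas phase and use that value in the conductor-like model of acetonitrile: eight pairs out of ten stay within 1.0 kcal/mol; the lower member stays the lower in 411 of 435 pairs that can be ranked; for a single reaction energy the median shift is 4.7 kcal/mol, two times the difference's 0.5 kcal/mol or more; the 1.0 kcal/mol reflects how the differences scatter, not how accurate the continuum model is.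

The rule, applied to this pair, misses by 0.9 kcal/mol, within the 1.0 kcal/mol allowed; the 1,3-dioxolan-2-yl member stays the lower member, in the gas phase and in the conductor-like model of acetonitrile.

How often such an estimate holds was counted on some computed cases of the class; for further cases it may hold less often.

A basis as small as def2-SVP describes oxidised sulfur poorly. B3LYP-D3(BJ)/def2-SVP puts the gas-phase reaction energies too low: on the same geometries ωB97M-V/def2-TZVP gives -60.2 kcal/mol for the 1,3-dioxolan-2-yl member and -54.3 kcal/mol for the 3-fluorophenyl member.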